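`CCOC(=O)[N-:2]/[N+:3](C)=[N:8]/C.FC(F)(F)[C:5]#[CH:6]`

A chain of three nitrogens faces a terminal alkyne. N2 bears the ester group and a formal negative charge. N3 bears a methyl group and a formal positive charge, and N8, joined to N3 by a double bond, bears a second methyl group. On the alkyne, C5 bears the trifluoromethyl group and C6 bears a hydrogen. The step as drawn is `CCOC(=O)[N-:2]/[N+:3](C)=[N:8]/C.FC(F)(F)[C:5]#[CH:6]>>CCOC(=O)[N:2]1[N:3](C)[N:8](C)[CH:6]=[C:5]1C(F)(F)F`. As drawn, from left to right, this step is a 1,3-dipolar cycloaddition of an azimine to an alkyne.

What must change? Two bonds form, N8-C6 and N2-C5. C6-C5 goes from a triple to a double bond, and N8-N3 drops to a single bond. The product has a five-membered ring.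

How readily should these partners react, and how much energy should they release? The forecaster reasoned that the azimine should be a poorly delocalized dipole with a high-lying frontier orbital, but it was probably mistaken about the delocalization, since the pi system spans all three nitrogens and the ester carbonyl. The trifluoromethyl group should make the alkyne electron poor, so the two should react readily. The forecaster reasoned that two new sigma bonds to nitrogen would replace one pi bond of the alkyne and the weak nitrogen-nitrogen pi bond. It expected this trade to release energy, and it thought the loss of charge separation would add to that.

How high is the barrier? What follows is electronic energy at ωB97M-V/def2-TZVP on geometries from B3LYP-D3(BJ)/def2-SVP in the gas phase wherever nothing else is named, with each barrier counted from the separated molecules. The calculation gives the step a barrier of 7.7 kcal/mol in electronic energy above the separated molecules at ωB97M-V/def2-TZVP//B3LYP-D3(BJ)/def2-SVP in the gas phase. The blind forecast of 13.0 kcal/mol for the barrier in electronic energy above the separated molecules at ωB97M-V/def2-TZVP//B3LYP-D3(BJ)/def2-SVP in the gas phase came out 5.3 kcal/mol too high.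

Does the height depend on where the count begins? The two partners also form a complex, and that gives a second zero. The same saddle point has a barrier of 14.3 kcal/mol in electronic energy above the complex of the two partners at ωB97M-V/def2-TZVP//B3LYP-D3(BJ)/def2-SVP in the gas phase. The distance between the two zeros can also be read at the level of the geometries. Counted from the complex of the two partners the barrier in electronic energy at B3LYP-D3(BJ)/def2-SVP in the gas phase is 9.4 kcal/mol higher than counted from the separated molecules. Keep basis-set superposition in mind: with a double-zeta basis, partners that sit close use each other's basis functions, so the complex and the saddle point both come out a few kcal/mol too low relative to the separated molecules.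

What do other levels make of the same structures? On the geometries optimised at B3LYP-D3(BJ)/def2-SVP, the saddle point's and those of the minima on both sides, the barrier in electronic energy above the separated molecules in the gas phase comes to 2.0 kcal/mol at B3LYP-D3(BJ)/def2-SVP, 11.0 kcal/mol at B3LYP/6-31G(d), 5.5 kcal/mol at M06-2X/6-311+G(d,p), 10.8 kcal/mol at ωB97X-D/def2-TZVP and 7.7 kcal/mol at ωB97M-V/def2-TZVP. Set against the level of the geometries, each of the other energies carries a shift of its own. Going from B3LYP-D3(BJ)/def2-SVP to B3LYP/6-31G(d)//B3LYP-D3(BJ)/def2-SVP, in electronic energy in the gas phase, raises the barrier, counted from the separated molecules, by 8.9 kcal/mol. In the same way, going from B3LYP-D3(BJ)/def2-SVP to M06-2X/6-311+G(d,p)//B3LYP-D3(BJ)/def2-SVP, in electronic energy in the gas phase, raises the barrier, counted from the separated molecules, by 3.5 kcal/mol. Likewise, going from B3LYP-D3(BJ)/def2-SVP to ωB97X-D/def2-TZVP//B3LYP-D3(BJ)/def2-SVP, in electronic energy in the gas phase, raises the barrier, counted from the separated molecules, by 8.8 kcal/mol.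

Where does the step lead? The path ends with a reaction energy in electronic energy between the minima at the two ends of the path at ωB97M-V/def2-TZVP//B3LYP-D3(BJ)/def2-SVP in the gas phase that comes to -59.2 kcal/mol. The geometry's own level gives a reaction energy in electronic energy between the minima at the two ends of the path at B3LYP-D3(BJ)/def2-SVP in the gas phase that comes to -58.5 kcal/mol. The step also has a reaction energy in electronic energy between the separate, relaxed molecules of the two sides at ωB97M-V/def2-TZVP//B3LYP-D3(BJ)/def2-SVP in the gas phase that comes to -65.9 kcal/mol. On the reaction energy: the blind forecast of -47.0 kcal/mol for the reaction energy in electronic energy between the separate, relaxed molecules of the two sides at ωB97M-V/def2-TZVP//B3LYP-D3(BJ)/def2-SVP in the gas phase came out 18.9 kcal/mol too high.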